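Student: In `CCC[C:1](=[CH2:5])[CH2:2][O:8][C:9](OC)=[S:6]>>CCC[C:1]([CH2:5][S:6][C:9](OC)=[O:8])=[CH2:2]`, which bonds have to be made and broken, and what can be said of the barrier of this step?

Tutor: S6-C5 has to be made and O8-C2 has to be broken. As drawn, from left to right, this step is a [3,3] rearrangement of an O-allylic thiono compound to the S-allylic thiolo compound, drawn as one step.

Start with the reactant. C9 is a thiocarbonyl carbon: it holds S6 by a double bond, O8 by a single bond, and it carries a methoxy group. O8 links C9 to the methylene carbon C2. C2 is joined to C1, which carries a propyl chain and holds the terminal methylene C5 by a double bond.

In the product, S6 links C9 to C5, and C2 is the terminal methylene. C9 keeps its methoxy group as a carbonyl carbon of a thiolo compound. C9-O8 rises to a double bond, and S6-C9 drops to a single bond. C2-C1 rises to a double bond, and C1-C5 drops to a single bond. At the saddle point the reacting atoms form a ring of six atoms, a chair.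

A barrier is counted from the reactant at its lowest located minimum; a solvent model enters by single points alone, on the geometries optimised in the gas phase; the barriers told here are electronic energies, all at B3LYP-D3(BJ)/def2-SVP. From the gas phase to a conductor-like polarizable continuum model of acetonitrile this step's barrier goes from 26.9 kcal/mol to 24.7 kcal/mol: the change of medium shifts the barrier by -2.2 kcal/mol. Across the 367 steps counted in this class, the shifts centre on a median of -1.6 kcal/mol, with eight of ten inside -2.5 kcal/mol to -0.5 kcal/mol; this step belongs to those counted and lies within that span. For a further step that belongs to this class, the class's rule gives that step's barrier in the conductor-like model of acetonitrile as the one in the gas phase less 1.6 kcal/mol, in most cases within 1.1 kcal/mol, the span's greatest distance from the median; the margin speaks of the shift alone and leaves open whether the continuum model is right; more than half of the median shift is margin here (1.1 kcal/mol of 1.6 kcal/mol): the direction carries to a further step, the size much less so. This step's barrier by the rule is 26.9 kcal/mol less 1.6 kcal/mol, which is 25.3 kcal/mol; in the conductor-like model of acetonitrile the calculation finds 24.7 kcal/mol, a distance of 0.6 kcal/mol, inside the margin; had nothing been taken off, 2.2 kcal/mol would lie between the two.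

How often such an estimate holds was counted on some computed cases of the class; for further cases it may hold less often.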